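`O=[C:6](O)[NH2:4].CN[CH:8]=[CH2:2]`

The ring of reacting atoms at the saddle point has four members, C8, C6, N4 and C2, in the reaction `O=[C:6](O)[NH2:4].CN[CH:8]=[CH2:2]>>CN[CH:8]([C:6](=O)O)[CH2:2][NH2:4]`. Sorted by what happens to the bonds, this step stands with steps that start from two molecules, from a public data set, recomputed at one level, in which likewise a carbon-carbon bond forms, a carbon-nitrogen bond forms, a carbon-nitrogen bond breaks and a carbon-carbon double bond becomes a single bond. In the steps of one class the same bonds change and the same ones share an atom; the members have at most 10 non-hydrogen atoms.

Two molecules go in. One is carbamic acid, `[NH2:4][C:6](=O)O`. Its central carbon C6 carries a carbonyl oxygen, a hydroxyl group and the amino nitrogen N4, and N4 bears two hydrogens. The other is a secondary enamine, `[CH2:2]=[CH:8]NC`. Its C8 and C2 are joined by a double bond. C2 is a methylene end with two hydrogens, and C8 bears one hydrogen and a nitrogen, which in turn carries a methyl group and a hydrogen. The acid partner brings the bond that breaks: C6-N4 is lost, which parts the amino group from the carbonyl carbon. The enamine partner brings the two carbons that take up the separated ends. C6 is bound to the carbon that carries the methylamino group, as the new bond C8-C6 forms, and N4 is bound to the methylene end, as the new bond C2-N4 forms. In the same step C8-C2 drops to a single bond. In the product, `CN[CH:8]([CH2:2][NH2:4])[C:6](=O)O`, C6 heads a carboxylic acid group on C8, C8 also keeps its methylamino nitrogen and one hydrogen, and C2 is a methylene carrying the primary amino group of N4.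

The two barriers are taken from the separated molecules; one level serves throughout, B3LYP-D3(BJ)/def2-SVP, for geometries and harmonic frequencies too; free energies are for ideal gases at 1 atm each, 298.15 K; in this class two molecules meet at the saddle point. From electronic to Gibbs free energy a barrier adds three changes: zero-point energy, thermal enthalpy, and entropy times minus the temperature. For this step the calculation gives 60.7 kcal/mol in electronic energy and 74.2 kcal/mol in free energy: its correction is +13.5 kcal/mol. Two molecules become one unit at the saddle point, so free motion turns into vibration: the entropy term alone comes to +13.7 kcal/mol. Counted over 210 of the class's steps, the correction has a median of +14.1 kcal/mol; the middle four fifths reach from +12.6 kcal/mol to +15.5 kcal/mol; the step told here lies inside that range. With only the electronic barrier of a further step in hand: add 14.1 kcal/mol, keep 1.5 kcal/mol as margin; at least four of five counted steps lay inside. For this step the sum is 74.8 kcal/mol, the computed barrier 74.2 kcal/mol: a gap of 0.6 kcal/mol, inside the margin.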